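Let us put on the board what the forecaster could see: the two structures, the list of bonds that change, and the question asked. It could see no energy, no length and no bond order of the calculation.

The starting material is `C/[CH:9]=[CH:5]/[C:7]#[C:4][NH2:1]`, an enyne with an amino group on the alkyne end. The product is `C[CH:9]1[C:7]([C-:4]=[NH2+:1])=[CH:5]1`. Reading the drawings, C9-C7 forms, and a ring of three atoms closes from C9, C7 and C5. C9 carries the methyl group. C4 ends with a formal negative charge and N1 with a formal positive one.

Now the reasoning from the structures alone. The forecaster judged that the product would be costly on two counts. It reasoned that a cyclopropene ring would be expensive, and that the carbon next to nitrogen would be carbene-like. The forecaster thought the lone pair on nitrogen would pay back only part of that cost. The forecaster concluded that the step should run strongly uphill. From that it inferred that the transition state should look like the product, with the ring largely closed. The new bond was expected to be somewhat longer than a full single bond. The barrier, the forecaster argued, would have to exceed the reaction energy and would also include the cost of bending the alkyne.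

We turn to the geometry of the calculated path. On its form, the path has a single stage. At the saddle point the calculation gives C9-C7 at 1.81 Å at the transition state, and for reference it gives C9-C7 at 1.54 Å at the product end of the path.

A word on definitions before we go on: charges are IAO charges and bond orders are Wiberg bond orders in the IAO basis, at B3LYP-D3(BJ)/def2-SVP. For the ring-closing contact the calculation gives a C9-C7 bond order of 0.56 at the transition state, and C9-C7 has made 65% of its change in bond order. Around it we find a C5-C7 bond order of 1.52 and a C5-C9 bond order of 1.22. On the arm outside the ring the calculation gives a C4-C7 bond order of 1.71 and an N1-C4 bond order of 1.44.

Now we need energies, and their convention: barriers are counted from the minimum at the reactant end of the path; unless something else is named they are given in electronic energy, in the gas phase, at ωB97M-V/def2-TZVP//B3LYP-D3(BJ)/def2-SVP. For the climb the calculation gives a barrier of 53.0 kcal/mol in electronic energy above the minimum at the reactant end of the path at ωB97M-V/def2-TZVP//B3LYP-D3(BJ)/def2-SVP in the gas phase. Across the whole step it gives a reaction energy of 41.9 kcal/mol in electronic energy between the minima at the two ends of the path at ωB97M-V/def2-TZVP//B3LYP-D3(BJ)/def2-SVP in the gas phase.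

That leaves the verdicts, item by item. On the place of the saddle point along the path: the blind forecast that the transition state would be late holds: the transition state is late. On the ring-closing distance: the blind forecast of 1.90 Å for C9-C7 at the transition state came out 0.09 Å too long, which counts as a hit. On the height of the climb: the blind forecast of 52.0 kcal/mol for the barrier in electronic energy above the minimum at the reactant end of the path at ωB97M-V/def2-TZVP//B3LYP-D3(BJ)/def2-SVP in the gas phase came out 1.0 kcal/mol too low, which counts as a hit.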